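In the ketene `O=[C:3]=[CH:8]F` the fluorine sits on C8, which also carries one hydrogen, while C3 is the central carbon, double-bonded to oxygen on one side and to C8 on the other. In the cyclopropene `C[C:9]1=[CH:2]C1` the ring double bond joins C9, which bears the methyl group, to C2, which bears a hydrogen; a methylene carbon closes the three-membered ring. The labelled reaction is `O=[C:3]=[CH:8]F.C[C:9]1=[CH:2]C1>>C[C@:9]12C[C@H:2]1[C@H:8](F)[C:3]2=O`. Two bonds form: C8-C2 is a new bond between the fluorinated carbon and the unsubstituted alkene carbon, and C3-C9 is a new bond between the carbonyl carbon and the methyl-bearing carbon. In the drawn structures C8-C3 drops to a single bond, and C9-C2 drops to a single bond as well. The product `C[C@:9]12C[C@H:2]1[C@H:8](F)[C:3]2=O` is a cyclobutanone fused to the cyclopropane ring along the bond between C9 and C2, with the carbonyl group next to the quaternary carbon.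

The saddle point and the minima on both sides were optimised at B3LYP-D3(BJ)/def2-SVP, and every other level discussed below is a single point on those structures. How high is the barrier at the geometry's own level, and what number does each of the other levels attach to the same step? A convention is needed before any energy is quoted: what follows is electronic energy at B3LYP-D3(BJ)/def2-SVP in the gas phase wherever nothing else is named, with each barrier counted from the separated molecules. The optimisation level yields a barrier in electronic energy above the separated molecules at B3LYP-D3(BJ)/def2-SVP in the gas phase that comes to 2.9 kcal/mol. For the step as a whole it yields a reaction energy in electronic energy between the separate, relaxed molecules of the two sides at B3LYP-D3(BJ)/def2-SVP in the gas phase that comes to -65.0 kcal/mol.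

The remaining levels are taken by name. The first of them has a barrier in electronic energy above the separated molecules at M06-2X/6-31G(d)//B3LYP-D3(BJ)/def2-SVP in the gas phase that comes to 5.4 kcal/mol; set against B3LYP-D3(BJ)/def2-SVP, M06-2X/6-31G(d)//B3LYP-D3(BJ)/def2-SVP raises the barrier, counted from the separated molecules, by 2.4 kcal/mol, both in electronic energy in the gas phase. Its companion value is a reaction energy in electronic energy between the separate, relaxed molecules of the two sides at M06-2X/6-31G(d)//B3LYP-D3(BJ)/def2-SVP in the gas phase that comes to -69.3 kcal/mol. Next comes a barrier in electronic energy above the separated molecules at PBE0-D3(BJ)/def2-TZVP//B3LYP-D3(BJ)/def2-SVP in the gas phase that comes to 3.3 kcal/mol; set against B3LYP-D3(BJ)/def2-SVP, PBE0-D3(BJ)/def2-TZVP//B3LYP-D3(BJ)/def2-SVP moves the barrier, counted from the separated molecules, by 0.3 kcal/mol, which counts as about the same, both in electronic energy in the gas phase. Two levels then share one family name and differ in basis set. The one is associated with a barrier in electronic energy above the separated molecules at ωB97X-D/6-311+G(d,p)//B3LYP-D3(BJ)/def2-SVP in the gas phase that comes to 8.2 kcal/mol, and set against B3LYP-D3(BJ)/def2-SVP, ωB97X-D/6-311+G(d,p)//B3LYP-D3(BJ)/def2-SVP raises the barrier, counted from the separated molecules, by 5.3 kcal/mol, both in electronic energy in the gas phase. The other is associated with a barrier in electronic energy above the separated molecules at ωB97X-D/def2-TZVP//B3LYP-D3(BJ)/def2-SVP in the gas phase that comes to 9.8 kcal/mol, and set against B3LYP-D3(BJ)/def2-SVP, ωB97X-D/def2-TZVP//B3LYP-D3(BJ)/def2-SVP raises the barrier, counted from the separated molecules, by 6.9 kcal/mol, both in electronic energy in the gas phase. What remains is a barrier in electronic energy above the separated molecules at ωB97M-V/def2-TZVP//B3LYP-D3(BJ)/def2-SVP in the gas phase that comes to 9.1 kcal/mol; set against B3LYP-D3(BJ)/def2-SVP, ωB97M-V/def2-TZVP//B3LYP-D3(BJ)/def2-SVP raises the barrier, counted from the separated molecules, by 6.2 kcal/mol, both in electronic energy in the gas phase.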